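On the aryl ring of `c1(c(-n2c(nnn2)SCC(N(C[CH:1]=[CH2:4])c2c(C)cc(c[c:5]2)C(N)=O)=O)c(C)cc(c1)C)C>>c1(C)cc(c(-n2nnnc2SCC(=O)N2c3c(cc(c[c:5]3[CH2:4][CH:1]C2)C(N)=O)C)c(C)c1)C`, the radical carbon C5 sits next to the ring carbon that bears the amide nitrogen, and the other position beside that ring carbon carries a methyl group. The same nitrogen bears the allyl group, whose inner alkene carbon C1 is tied to it through a methylene group and whose terminal carbon is C4. The nitrogen also carries the acyl chain with the thioether and the tetrazole ring. One new bond, C4-C5, forms, and C4-C1 becomes a single bond; the radical centre of the product is C1. As drawn, the step is a closure of a six-membered ring by an aryl radical onto an allyl group.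

From the structures one would expect a very reactive radical and a strong new carbon-carbon bond, so the transition state should be early and the intrinsic barrier small. The forecaster reasoned that the short tether would make C4 harder to reach. It reasoned that the ortho methyl group would twist the aryl ring and that the allyl group would have to rotate toward the radical orbital at some cost. Freezing the rotors of the allyl arm should add a further entropic penalty to the free energy. With such an early transition state, the C4-C5 distance there should be long.

The reactant has C4-C1 measuring 1.32 Å at the path's reactant end. The saddle point shows a C4-C5 length of 2.34 Å in the transition state beside a C4-C1 separation of 1.34 Å in the transition structure. The forecast of 2.30 Å for C4-C5 turned out 0.04 Å too short. The product has a C4-C5 separation of 1.51 Å in the path's last minimum beside C4-C1 measuring 1.49 Å at the end of the path.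

The energies complete the account of the step. Counting starts at the reactant-side minimum, in gas-phase free energy (Grimme's treatment of low modes, at 298 K and 1 atm). A neural network potential named OrbMol v2 gave the energies and structures. The climb to the saddle point comes out as a barrier of 4.6 kcal/mol. The blind forecast of 8.5 kcal/mol for the barrier turned out 3.9 kcal/mol too high. For the step as a whole, the computation yields a reaction energy that comes to -38.5 kcal/mol from one end of the path to the other. The path was followed from a single initial conformer. The potential was trained to match ωB97M-V in def2-TZVPD.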